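`CC(=O)[C:6]#[N+:8][O-:5].CS[CH:7]=[CH2:1]`

Two bonds have to be made: C6-C7 forms and O5-C1 forms. Nothing is marked as broken. I write the partners down. One is `CC(=O)[C:6]#[N+:8][O-:5]`, with an acetyl group on C6, then N8, then O5 carrying the formal negative charge. The other is `CS[CH:7]=[CH2:1]`, a vinyl group whose C7 bears the methylthio group and whose C1 is a methylene end.

I connect them. C6 goes to C7. O5 goes to C1. C6, N8 and O5 already run in a chain, and C7 is already joined to C1, so a ring closes. The product is `CS[C@@H:7]1[C:6](C(C)=O)=[N:8][O:5][CH2:1]1`. I check the drawing. C6-N8 was a triple bond and drops to a double bond. C7-C1 was a double bond and drops to a single bond. The methylthio group ends up next to the carbon that holds the acetyl group. Good.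

At the saddle point the reacting atoms C6, N8, O5, C1 and C7 form a ring of five atoms. That saddle point and the minima on both sides were optimised at B3LYP-D3(BJ)/def2-SVP in the gas phase. Every other level is a single point on those structures.

Now my questions. How high is the barrier at the level of the geometries? What do the other two levels give for it? What does the reaction energy come to at each of them? What does the dispersion term do?

I fix the convention before any energy: what follows is electronic energy at B3LYP-D3(BJ)/def2-SVP in the gas phase wherever nothing else is named, with each barrier counted from the separated molecules.

The barriers come as one set: with the saddle point and the minima on both sides kept as optimised at B3LYP-D3(BJ)/def2-SVP, the barrier in electronic energy above the separated molecules in the gas phase comes to 10.4 kcal/mol at B3LYP-D3(BJ)/def2-SVP, 18.8 kcal/mol at B3LYP/def2-SVP and 13.8 kcal/mol at B3LYP-D3(BJ)/def2-TZVP.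

Next the reaction energies, same order of levels. For ring closure the calculation finds a reaction energy in electronic energy between the separate, relaxed molecules of the two sides at B3LYP-D3(BJ)/def2-SVP in the gas phase that comes to -45.1 kcal/mol. Leaving the dispersion term out, I get a reaction energy in electronic energy between the separate, relaxed molecules of the two sides at B3LYP/def2-SVP//B3LYP-D3(BJ)/def2-SVP in the gas phase that comes to -38.3 kcal/mol. The third entry is a reaction energy in electronic energy between the separate, relaxed molecules of the two sides at B3LYP-D3(BJ)/def2-TZVP//B3LYP-D3(BJ)/def2-SVP in the gas phase that comes to -40.0 kcal/mol.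

Now the shifts of the barrier. For the dispersion term: at B3LYP-D3(BJ)/def2-SVP, in electronic energy, the D3(BJ) dispersion term lowers the barrier, counted from the separated molecules, by 8.4 kcal/mol. For the remaining level: set against B3LYP-D3(BJ)/def2-SVP, B3LYP-D3(BJ)/def2-TZVP//B3LYP-D3(BJ)/def2-SVP raises the barrier, counted from the separated molecules, by 3.5 kcal/mol, both in electronic energy in the gas phase. Outside that comparison, ωB97M-V/def2-TZVP, which benchmarks usually find more accurate, gives this step a reaction energy of -50.7 kcal/mol on the same geometries. ωB97M-V/def2-TZVP also gives this step a barrier of 15.8 kcal/mol, though it may overshoot there.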